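The bonds to make and break can be read straight from the reaction as drawn, `CC(C)(C)[N+:6](=[CH2:7])[O-:4].FC(F)(F)[C:9]#[CH:2]>>CC(C)(C)[N:6]1[CH2:7][C:9](C(F)(F)F)=[CH:2][O:4]1`: C7-C9 and O4-C2 are new, and no bond breaks outright. Two bonds form, then, while C7-N6 drops to a single bond and C9-C2 drops to a double bond.

Take the left-hand partner. It is a nitrone: N6 carries a tert-butyl group, a double bond to the methylene carbon C7 and a single bond to O4. As drawn, N6 bears a formal plus charge and O4 a formal minus charge. That gives a chain of three atoms, C7, N6 and O4, with C7 and O4 at its two ends.

The other partner is a terminal alkyne. C9 bears a trifluoromethyl group, C2 bears the one hydrogen, and a triple bond joins them. So two atoms come from this side and three from the other.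

Now join the ends. C7 bonds to C9, the carbon with the trifluoromethyl group, and O4 bonds to C2, the carbon with the hydrogen. The product as drawn has a five-membered ring running N6, C7, C9, C2, O4 and back to N6. C7 now has single bonds to N6 and C9, the trifluoromethyl group stays on C9, and the ring's double bond lies between C9 and C2. N6 and O4 stay joined by a single bond, and both are drawn neutral in the product.

All of this is one step, so there is one saddle point to look at. At that saddle point the reacting atoms form a ring of five atoms. What is the height of the barrier to reach it?

Energies are electronic, at B3LYP-D3(BJ)/def2-SVP; the barrier is counted from the complex of the two partners; each number in a solvent rests on single points at the gas-phase geometries and is set against the gas phase; 0.5 kcal/mol or less counts as about the same. The calculation gives this step a barrier of 10.2 kcal/mol in the gas phase. Acetonitrile raises the barrier by 0.4 kcal/mol in the conductor-like model and lowers it by 0.2 kcal/mol in SMD: both count as about the same as in the gas phase. Toluene raises the barrier by 0.2 kcal/mol in the conductor-like model and lowers it by 0.1 kcal/mol in SMD: both count as about the same as in the gas phase. In the conductor-like model the barrier comes out about the same in acetonitrile and in toluene: 0.2 kcal/mol apart. By charge is meant the IAO charge. The labelled atoms are N6, C7 and O4 of the nitrone and C9 and C2 of the alkyne, and at them C7-C9 and O4-C2 form, C7-N6 drops to a single bond and C9-C2 drops to a double bond. Signs aside, the labelled atoms bear 0.23 e less charge at the transition state than at the reactant end of the path. Take 100 steps computed alike whose labelled atoms bear over 0.10 e less charge, signs aside, at the transition state: acetonitrile in the conductor-like model lowers the barrier in 31 of them, leaves it about the same in 36 and raises it in 33; this step is among the 36 with about the same barrier; in SMD acetonitrile leaves this step's barrier about the same.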